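`C/[N:8]=[N+:9](\C)[N-:1]C(=O)CC#N.C[C:6]#[CH:5]>>C[N:8]1[N:9](C)[N:1](C(=O)CC#N)[C:6](C)=[CH:5]1`

`C/[N:8]=[N+:9](\C)[N-:1]C(=O)C(F)F.C[C:6]#[CH:5]>>C[N:8]1[N:9](C)[N:1](C(=O)C(F)F)[C:6](C)=[CH:5]1`

Taken from left to right as drawn, the one reaction is a 1,3-dipolar cycloaddition of an azimine to an alkyne and so is the other.

The single change between the two structures lies in one group: the cyanomethyl member has a cyanomethyl group where the difluoromethyl member has a difluoromethyl group. On the left-hand side of each reaction stand two molecules. One is the azimine, an open chain of three nitrogens, N8, N9 and N1, with a double bond N8-N9, a formal positive charge on N9 and a formal negative charge on N1; N8 and N9 each bear a methyl group, and N1 bears a carbonyl carbon. The other is the alkyne, with a triple bond C5-C6, hydrogen on C5 and a methyl group on C6. On the right-hand side stands one molecule, a five-membered ring of N8, N9, N1, C6 and C5 with no formal charges. Two bonds are new in it, N8-C5 and N1-C6. None is gone: N8-N9 drops to a single bond, and C5-C6 is a double bond there. The changed group stands on the carbonyl carbon on both sides. That carbon is next to N1, an atom whose bonds change, so the group itself is further off, joined to N1 through the carbonyl carbon.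

Lower means further towards the negative; at 1.0 kcal/mol or less apart, two reaction energies are too close to call; either member's reaction energy is a difference between the separate, relaxed molecules of the two sides: right-hand side less left-hand side; neither the kind of energy nor the medium changes: each number is an electronic reaction energy in the gas phase; the same structures, those optimised at B3LYP-D3(BJ)/def2-SVP, are used at both levels. At B3LYP/def2-SVP the reaction energy of the cyanomethyl member is -55.6 kcal/mol and that of the difluoromethyl member -57.5 kcal/mol: a difference of 1.9 kcal/mol, and the difluoromethyl member lies lower. Taken at B3LYP-D3(BJ)/def2-SVP, the reaction energy is -61.9 kcal/mol in the cyanomethyl member's case and -65.4 kcal/mol in the difluoromethyl member's; the two differ by 3.5 kcal/mol, with the difluoromethyl member the lower. The difference, the difluoromethyl member's reaction energy less the cyanomethyl member's, is what a formal exchange would cost or give: the difluoromethyl member's reaction forwards together with the cyanomethyl member's backwards. Putting B3LYP-D3(BJ)/def2-SVP in place of B3LYP/def2-SVP shifts the cyanomethyl member's reaction energy by -6.3 kcal/mol and the difluoromethyl member's by -7.9 kcal/mol; the difference reads -1.9 kcal/mol at B3LYP/def2-SVP and -3.5 kcal/mol at B3LYP-D3(BJ)/def2-SVP and so changes by 1.6 kcal/mol. Within the class (570 counted pairs from 377 reactions), one reaction energy shifts by 8.0 kcal/mol and a pair's difference by 0.4 kcal/mol (median sizes); in eight pairs out of ten the difference changes by 0.9 kcal/mol at most; a lower member is named at B3LYP/def2-SVP in 460 pairs; at B3LYP-D3(BJ)/def2-SVP that member stays lower in 424, gives way in none, and the call is too close in 36; that count includes this pair. In the case of one more pair from this class, the difference at B3LYP-D3(BJ)/def2-SVP can be put equal to the one at B3LYP/def2-SVP, a rule that is off by 0.9 kcal/mol or less eight times out of ten; the lower member stays the lower in 424 of 460 pairs that can be ranked; for a single reaction energy the median shift is 8.0 kcal/mol, two times the difference's 0.4 kcal/mol or more; what is measured is the change of level, not the error of either level. In this pair the difference changes by 1.6 kcal/mol, outside the rule's 0.9 kcal/mol; and the difluoromethyl member keeps the lower reaction energy from B3LYP/def2-SVP to B3LYP-D3(BJ)/def2-SVP.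

How often such an estimate holds was counted on some computed cases of the class; for further cases it may hold less often.

On the same geometries the more reliable ωB97M-V/def2-TZVP gives reaction energies of -60.6 kcal/mol for the cyanomethyl member and -62.0 kcal/mol for the difluoromethyl member.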